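In `C[N+:9](C)([O-:8])[CH2:2][CH2:4]CC#N>>C[N:9](C)[OH:8].N#CC[CH:4]=[CH2:2]`, H4-O8 forms, H4-C4 breaks and C2-N9 breaks.

As drawn, from left to right, this step is a Cope elimination.

What sits at the reacting atoms? In `C[N+:9](C)([O-:8])[CH2:2][CH2:4]CC#N`, N9 carries a formal positive charge and bears two methyl groups, O8 with a formal negative charge, and the methylene carbon C2. C2 is joined to C4, and C4 carries H4, a second hydrogen and a cyanomethyl group.

Where does H4 go? It is lost from C4 and is taken up by O8, the oxygen on N9.

What parts the molecule in two? C2-N9 breaks, and C4-C2 rises to a double bond.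

What is new in the products? `C[N:9](C)[OH:8]` is a neutral hydroxylamine with a hydroxyl group on N9. `[CH2:2]=[CH:4]CC#N` is an alkene with C2 as its terminal methylene end.

Both barriers are electronic energies in the gas phase, counted from the reactant at its lowest located minimum, on geometries from B3LYP-D3(BJ)/def2-SVP.

17.8 kcal/mol at B3LYP-D3(BJ)/def2-SVP, 21.1 kcal/mol at B3LYP-D3(BJ)/def2-TZVP: this step's barrier moves by +3.3 kcal/mol between the two. Among the 58 steps of its class computed alike the median move is +2.9 kcal/mol; between +1.7 kcal/mol and +3.7 kcal/mol lie eight of ten: this step lies inside that span.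

What carries over to a next step computed alike is the barrier at B3LYP-D3(BJ)/def2-SVP plus the class's median, with an allowance of 1.2 kcal/mol, as an estimate of the barrier at B3LYP-D3(BJ)/def2-TZVP: eight of ten or more of the counted steps lay inside. If nothing is added, this step's barrier at B3LYP-D3(BJ)/def2-SVP is 3.3 kcal/mol off the one at B3LYP-D3(BJ)/def2-TZVP; with the median added the sum reads 20.7 kcal/mol and misses by 0.4 kcal/mol: within the allowance. This step is itself among the 58 steps counted.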